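As drawn in `C[C:7](=[CH2:5])[N-:6][N+:2]#[C:1]c1ccccn1>>C[C:7]1=[N:6][N:2]=[C:1](c2ccccn2)[CH2:5]1`, a pyridine ring sits on C1, attached through the ring carbon next to its ring nitrogen, and a methyl group sits on C7. C5 is a terminal methylene carbon bearing two hydrogens, while N2 and N6 bear neither hydrogen nor any group beyond their neighbours in the chain. The reactant is an open chain of five atoms running C1, N2, N6, C7, C5. C1 is triply bonded to N2, which carries the formal positive charge; N2 is singly bonded to N6, which carries the formal negative charge; N6 is singly bonded to C7, and C7 is doubly bonded to C5. The two ends of this chain join: C1-C5 forms and closes a five-membered ring. In the same step, C7-C5 drops to a single bond, N6-C7 rises to a double bond, and C1-N2 drops to a double bond. The product is a neutral ring, with the formal charges on N2 and N6 gone, and C5 now stands as a ring methylene carbon between C1 and C7. Of this reaction's class 32 reactions are computed by us and summarised on a card (the numbers of one class's reactions, counted together); each is, as drawn, a 1,5-electrocyclisation of an N-vinyl nitrile imine; these reactions all start from a nitrile imine with a prop-1-en-2-yl group on the end nitrogen and a carbon group on the nitrile carbon or an N-vinyl nitrile imine with a group on the nitrile carbon and none on the vinyl group. Measured from the minimum at the reactant end of the path, every barrier here is an electronic energy at ωB97M-V/def2-TZVP//B3LYP-D3(BJ)/def2-SVP in the gas phase. Half of the card's barriers lie under 13.7 kcal/mol, half over it; the middle eight tenths reach from 13.0 kcal/mol to 14.7 kcal/mol. The card's test on itself: each member is left out in turn and given the median of the others; the mean absolute error is 0.6 kcal/mol, and 97% of the estimates lie within two kcal/mol. For this reaction, left out of the count, the card says 13.7 kcal/mol. Calculated, this reaction's barrier is 14.3 kcal/mol. Held against the range that eight in ten of the card's barriers fill, this barrier lies inside it. Estimate and calculation lie 0.6 kcal/mol apart, the estimate too low; on the mean the card errs by 0.6 kcal/mol, so this miss is about as large. At the saddle point, in eight of ten of the card's reactions C1-C5 measures between 2.40 Å and 2.42 Å; the card's estimate is 2.41 Å, the calculated length 2.39 Å.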